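The reaction as drawn: `[O:5]=[C:6]([O:4][C:2](C)(C)[C@H:7]1C[C@H](O)[C@@]2(C)CCC[C@H](C([C@H]12)=O)C)C>>[OH:5][C:6](=[O:4])C.C[C@]12[C@@H](O)C[C:7](=[C:2](C)C)[C@H]2C([C@H](C)CCC1)=O`.

The forecaster thought of one intramolecular elimination on seeing these structures. It pictured O5 pulling H7 from C7 as the bond from C2 to O4 gave way.

Which bonds change, and what does the reactant look like? In kind, the step is a loss of acetic acid from an acetate. Between the two sides O5-H7 forms, while O4-C2 and C7-H7 break. C2-C7 rises to a double bond. C6-O4 becomes a double bond, and C6-O5 becomes a single bond. The reactant joins a five-membered ring to a seven-membered ring. The seven-membered ring holds the ketone, and the five-membered ring bears the hydroxyl group.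

How high should the barrier be? The forecaster reasoned that C2 could hold a positive charge because it carries two methyl groups and the ring. The bond from C2 to O4 should then stretch well beyond the other changes. The forecaster pictured a tight ion-pair-like arrangement of a tertiary carbocation and an acetate unit. That stabilization was thought to bring the barrier well below that of primary esters. The forecaster thought the developing alkene would gain some stabilization from its substitution. The ketone and the hydroxyl group might slightly disfavor cationic character, the forecaster judged, though neither would stand directly on C2.

Where should H7 stand at the saddle point? The forecaster expected it to be roughly in the middle of its transfer. The strong basicity of the acetate-like oxygen should draw it along. The forecaster reasoned that C7-H7 would be somewhat shorter than O5-H7 because the carbon-oxygen cleavage would lead.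

How large is the barrier? A neural network potential named OrbMol v2 yielded both energies and geometries. The potential was fitted to ωB97M-V in def2-TZVPD. Electronic energies were corrected by a small network taught on like steps at the potential's target DFT level. The measure is gas-phase electronic energy, from the minimum on the reactant side. For this step the calculation finds a barrier that comes to 45.8 kcal/mol. The blind forecast of 40.0 kcal/mol for the barrier ended up 5.8 kcal/mol too low. The energy balance of the step comes out as a reaction energy of 4.5 kcal/mol between the path's two minima, with the products together as one complex. One initial conformer stands behind the barrier.

What are the distances at the bond from C2 to O4? The reactant has O4-C2 of length 1.46 Å at the reactant end, and the transition state has O4-C2 measuring 2.12 Å in the transition state.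

What do the bonds look like at the transition state? GFN2-xTB yielded the bond orders, of Wiberg's kind. For the bond to the acetate oxygen the optimised structure shows a bond order of 0.26 for O4-C2 in the transition structure. Within the acetate unit it shows a bond order of 1.40 for C6-O5 and a bond order of 1.50 for C6-O4. Between the two alkene carbons stands a bond order of 1.31 for C2-C7. The two bonds to hydrogen show a bond order of 0.29 for O5-H7 and a bond order of 0.51 for C7-H7.

Where does H7 stand? On the carbon side, the reactant has C7-H7 measuring 1.09 Å at the reactant end of the path, and the transition state has a C7-H7 separation of 1.26 Å at the transition state. The guess of 1.30 Å for C7-H7 ended up 0.04 Å too long. Toward O5, the product has O5-H7 of length 0.99 Å at the path's product end, and the transition state has O5-H7 measuring 1.39 Å in the transition state. The forecast of 1.33 Å for O5-H7 came out 0.06 Å too short. The electronic energies include no zero-point energy, and a hydrogen moves in this step. The drawing leaves out a hydrogen bond from the former H7 to a carbonyl oxygen, present at the end.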